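Start with the groups in the drawing: `C[Si](C)(C)[C@@:6]1(C)[CH2:7][C:5](=O)[CH2:8]1>>C[Si](C)(C)[C:6](C)=[CH2:8].O=[C:5]=[CH2:7]` has a trimethylsilyl group and a methyl group on C6, and a carbonyl oxygen on C5. The step drawn here, read from left to right, is a [2+2] cycloreversion of a cyclobutanone to a ketene and an alkene. C5 is bonded to the methylene carbons C7 and C8, and those two are both bonded to C6, which closes the ring. C6 carries no hydrogen: its four bonds run to C7, C8, the silicon atom and the methyl carbon. The silicon atom carries three methyl groups of its own. The product side holds two separate molecules. One is ketene, `[CH2:7]=[C:5]=O`, built from C5 with its oxygen and C7 with its two hydrogens. The other is the alkene `[CH2:8]=[C:6](C)[Si](C)(C)C`, in which C6, with its methyl and trimethylsilyl groups, is joined to the methylene carbon C8. C7-C6 breaks at the carbon that bears silicon, and C8-C5 breaks at the carbonyl carbon. No new pair of atoms is joined on the product side. C7-C5 rises to a double bond, which gives the ketene its two double bonds at C5, and C6-C8 rises to a double bond, which is the alkene's one double bond. Each reaction energy is taken between the separate, relaxed molecules of the two sides; the energies are electronic, in the gas phase; the geometries come from B3LYP-D3(BJ)/def2-SVP and stay the same at both levels. From M06-2X/def2-TZVP to ωB97M-V/def2-TZVP this step's reaction energy goes from 23.0 kcal/mol to 25.2 kcal/mol, a shift of +2.2 kcal/mol. In this class, with 53 steps counted, the median shift is +2.3 kcal/mol and eight of ten fall between +2.0 kcal/mol and +2.7 kcal/mol; this step is among those counted and lies inside that span. For a further step of this class, add 2.3 kcal/mol to the value at M06-2X/def2-TZVP, and the result estimates its reaction energy at ωB97M-V/def2-TZVP; the margin is 0.4 kcal/mol (how far the span above reaches from its median); such a margin covers the move from one level to the other and says nothing of the error left at the second. For this step the rule yields 23.0 kcal/mol plus 2.3 kcal/mol, that is 25.3 kcal/mol, against 25.2 kcal/mol at ωB97M-V/def2-TZVP, 0.1 kcal/mol away, inside the margin.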